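How close can somebody get to this barrier and its transition state from the structures alone?

Let us start with what the forecaster could see: the reaction as drawn, `[Br-:4].C[N+:7](C)(Cc1ccc(C#N)cc1)[CH3:2]>>[Br:4][CH3:2].C[N:7](C)Cc1ccc(C#N)cc1`. The forecaster saw the structures, the bonds that change, the level and the medium. It saw no number of the calculation. As drawn, from left to right, this step is a bimolecular nucleophilic substitution at an onium salt by an anion. Partner A is `[Br-:4]`, which bears Br4, and partner B is `C[N+:7](C)([CH3:2])Cc1ccc(C#N)cc1`, which bears C2 and N7. Read the drawing with care. N7 carries four carbons: C2, two further methyl groups and a benzyl group with a cyano group at the para position of its ring. Br4 forms a bond to C2, and the C2-N7 bond breaks. The formal negative charge stands on Br4 and the formal positive charge on N7, while both products are drawn neutral.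

From there we follow the reasoning. The forecaster argued that the medium would strongly stabilise the charges of the reactant. It reasoned that the neutral products would lose that stabilisation. This direction should be uphill. The forecaster inferred a figure for the barrier from that climb. Since the step should be endothermic, the transition state should resemble the products. The forecaster expected the C2-N7 bond to be stretched well beyond its normal length. It expected the Br4-C2 bond to be already shorter than a loose contact. The forecaster guessed a length for each of these two bonds. It judged that the transition state would be late.

Now we can turn to the calculation, one item at a time. The path has a single stage. For all the energies that come now, unless the sentence names something else, read every energy as electronic energy at ωB97M-V/def2-TZVP on geometries from B3LYP-D3(BJ)/ma-def2-SVP (with p functions on hydrogen) in a conductor-like polarizable continuum model of acetonitrile and every barrier as measured from the complex of the two partners; the geometries were optimised in that medium too. The opening energy concerns the step as a whole, and here the calculation has a reaction energy that comes to 25.9 kcal/mol between the minima at the two ends of the path, in electronic energy at ωB97M-V/def2-TZVP//B3LYP-D3(BJ)/ma-def2-SVP (with p functions on hydrogen) in a conductor-like polarizable continuum model of acetonitrile.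

What do the frontier orbitals of the partners look like? Partner A brings the HOMO of partner A at -6.4 eV at B3LYP-D3(BJ)/ma-def2-SVP (with p functions on hydrogen), and partner B brings the LUMO of partner B at -2.2 eV at B3LYP-D3(BJ)/ma-def2-SVP (with p functions on hydrogen). The gap from the HOMO of partner B to the LUMO of partner A at B3LYP-D3(BJ)/ma-def2-SVP (with p functions on hydrogen), 8.4 eV, is larger than the gap from the HOMO of partner A to the LUMO of partner B at B3LYP-D3(BJ)/ma-def2-SVP (with p functions on hydrogen), 4.2 eV.

And what does it cost to bring the partners into shape? The 0.0 kcal/mol of electronic energy to distort partner A, the 51.4 kcal/mol of electronic energy to distort partner B and the electronic interaction energy of -19.6 kcal/mol between them add up to the barrier of 31.8 kcal/mol in electronic energy above the separated molecules at B3LYP-D3(BJ)/ma-def2-SVP (with p functions on hydrogen) in a conductor-like polarizable continuum model of acetonitrile.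

The headline figure of the step is a 37.2 kcal/mol barrier above the complex of the two partners, in electronic energy at ωB97M-V/def2-TZVP//B3LYP-D3(BJ)/ma-def2-SVP (with p functions on hydrogen) in a conductor-like polarizable continuum model of acetonitrile. The blind forecast of 28.0 kcal/mol for the barrier in electronic energy above the complex of the two partners at ωB97M-V/def2-TZVP//B3LYP-D3(BJ)/ma-def2-SVP (with p functions on hydrogen) in a conductor-like polarizable continuum model of acetonitrile turned out 9.2 kcal/mol too low.

Let us look at the saddle point itself. On the nitrogen side, the optimised structure has C2-N7 measuring 1.50 Å at the reactant end of the path and C2-N7 measuring 2.23 Å at the transition state. The forecast of 2.15 Å for C2-N7 turned out 0.08 Å too short, which counts as a hit.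

For the bromine side, compare Br4-C2 measuring 1.98 Å at the product end of the path with Br4-C2 measuring 2.34 Å at the transition state. The forecast of 2.45 Å for Br4-C2 turned out 0.11 Å too long, which counts as a hit.

How far have the two bonds changed at that point? For this question, the bond orders are of Wiberg's kind, in the IAO basis and the charges are IAO charges, at B3LYP-D3(BJ)/ma-def2-SVP (with p functions on hydrogen). The calculation gives a Br4-C2 bond order of 0.60 at the transition state and a C2-N7 bond order of 0.29. Br4-C2 has covered 62% of the way to its product bond order, and C2-N7 has covered 70% of the way to its product bond order.

The atoms can be followed along the path too. Br4 goes with a charge of -0.99 e on Br4 at the reactant end of the path and a charge of -0.53 e on Br4 at the transition state. N7 goes with a charge of 0.08 e on N7 at the reactant end of the path and a charge of -0.13 e on N7 at the transition state.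

One question remains, the look of the transition state as a whole. On average the two forming and breaking bonds stand at 66% of their change in bond order. The blind forecast that the transition state would be late holds: this is a late transition state.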